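If the aldehyde carries a propyl group in place of a cyclobutyl group, what happens to its reaction with the diene?

Let's start with the drawing, because a lot can be read off it: `CS/[CH:6]=[CH:4]/[CH:9]=[CH2:8].C1CC([CH:2]=[O:7])C1>>CS[C@H:6]1[CH:4]=[CH:9][CH2:8][O:7][C@@H:2]1C1CCC1`. The diene `[CH2:8]=[CH:9]/[CH:4]=[CH:6]/SC` carries a methylthio group on C6, and its other end is the methylene carbon C8. Between them sit the inner carbons C4 and C9. The aldehyde `[O:7]=[CH:2]C1CCC1` offers C2 and O7, and a cyclobutyl ring hangs directly on C2. Two bonds form, C6-C2 and C8-O7, and the reacting atoms make a ring of six atoms at a transition state that is exo in each member.

The propyl member uses `CCC[CH:2]=[O:7]` as its aldehyde. The varied group therefore stands on C2 itself, an atom that gains a bond, and the diene stays the same. Three questions are now open. How high is each barrier? How far has each new bond come at the transition state? Where does each reaction end?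

Take the barrier to begin with. Energies are given in electronic energy at ωB97M-V/def2-TZVP//B3LYP-D3(BJ)/def2-SVP in the gas phase and a barrier is counted from the separated molecules, unless something else is named. For this pair, going from the cyclobutyl member to the propyl member raises the barrier in electronic energy above the separated molecules at ωB97M-V/def2-TZVP//B3LYP-D3(BJ)/def2-SVP in the gas phase by 1.9 kcal/mol, from 27.1 kcal/mol to 29.0 kcal/mol.

Now look at each transition state. By bond order is meant the Wiberg bond order in the IAO basis, at B3LYP-D3(BJ)/def2-SVP. The bond to ask about is C6-C2, on the atom that carries the group, and then C8-O7 at the other end of the ring. How do these two stand in each member? At the transition state of the cyclobutyl member, C6-C2 and C8-O7 are about equally far along. Turning to the other member, at the transition state of the propyl member, C8-O7 and C6-C2 are about equally far along. Setting the members side by side, the two members are about the same in the mean share of their change in bond order that the two forming bonds have made, the share of its change in bond order that C6-C2 has made, the share of its change in bond order that C8-O7 has made and the synchronicity, all at the transition state. As for the place on the path, the transition state is central in both members.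

Next comes the end of the step, drawn here for the cyclobutyl member as `CS[C@H:6]1[CH:4]=[CH:9][CH2:8][O:7][C@@H:2]1C1CCC1`. In this six-membered ring, C4-C9 rises to a double bond, while C6-C4, C9-C8 and C2-O7 each drop to a single bond. Where do the two members end up? The reaction energy in electronic energy between the separate, relaxed molecules of the two sides at ωB97M-V/def2-TZVP//B3LYP-D3(BJ)/def2-SVP in the gas phase for the cyclobutyl member, -26.8 kcal/mol, is lower than that for the propyl member, -24.9 kcal/mol.

Finally, here are the two barriers once more, from the method that produced the geometries. The barrier in electronic energy above the separated molecules at B3LYP-D3(BJ)/def2-SVP in the gas phase for the propyl member, 23.1 kcal/mol, is higher than that for the cyclobutyl member, 21.3 kcal/mol.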